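`O=[S@@:1](Cc1ccccc1)[O:4][CH2:6][CH:8]=[CH2:7]`

A benzyl group and a doubly bound oxygen sit on the sulfur S1 of the molecule on the left, and the third substituent there is O4, which links S1 to the allyl chain: `O=[S@@:1](Cc1ccccc1)[O:4][CH2:6][CH:8]=[CH2:7]>>O=[S@:1](Cc1ccccc1)([CH2:7][CH:8]=[CH2:6])=[O:4]`.

The step drawn here, read from left to right, is a [2,3] rearrangement of an allyl sulfinate to an allyl sulfone.

The allyl chain of the sulfinate runs from C6, a methylene group bound to O4, through C8, a carbon bearing one hydrogen, to C7, a methylene end joined to C8 by the carbon-carbon double bond. On the right stands the allyl sulfone, in which S1 has four neighbours: the benzyl group, the unlabelled oxygen, O4 and C7. One bond is new on the product side, C7-S1, and one is gone, C6-O4. O4 is bound to S1 alone on the product side, and O4-S1 rises to a double bond. Within the chain, C7-C8 drops to a single bond and C8-C6 rises to a double bond, which makes C6 the methylene end of the product's chain and places C7 on sulfur as a methylene group. At the transition state the reacting atoms S1, O4, C6, C8 and C7 form a ring of five atoms. Every atom on both sides is drawn without a formal charge.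

Both levels are run on one set of geometries, from B3LYP-D3(BJ)/def2-SVP; the comparison is of electronic energies in the gas phase; by reaction energy is meant the difference between the reactant and the product, each at its lowest located minimum. At B3LYP-D3(BJ)/def2-SVP this step's reaction energy is 2.1 kcal/mol; at B3LYP-D3(BJ)/def2-TZVP it is -12.1 kcal/mol; the shift is -14.2 kcal/mol; the reaction energy's sign turns between the two levels. In this class, with 97 steps counted, the shift has a median of -14.5 kcal/mol, eight of ten from -15.4 kcal/mol to -13.2 kcal/mol; this step, one of those counted, lies inside that span. For a further step in this class, take 14.5 kcal/mol off its reaction energy at B3LYP-D3(BJ)/def2-SVP to estimate the one at B3LYP-D3(BJ)/def2-TZVP; the margin is 1.3 kcal/mol, that span's farthest reach from its median; it is the shift's spread that the margin measures: how near either level comes to the true value is another matter. This step by the rule: 2.1 kcal/mol less 14.5 kcal/mol comes to -12.4 kcal/mol; the calculation at B3LYP-D3(BJ)/def2-TZVP has -12.1 kcal/mol; the difference, 0.3 kcal/mol, is inside the margin.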